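Let us begin with what the forecaster can see: the structures and the bonds that change. It cannot see a single number from the calculation. Here is the step as it stands on our board: `[Br:4][CH2:2]CCC[N:7]1CCCC[C@@H]1c1nc(cc(C(F)(F)F)n1)Nc1cccc(c1)OC>>COc1cccc(Nc2cc(C(F)(F)F)nc([C@H]3CCCC[N+:7]34CCC[CH2:2]4)n2)c1.[Br-:4]`.

As drawn, the step is a cyclisation in which an amine drives out bromide from its own chain.

The reactant carries a six-membered ring with one nitrogen in it. The product has a second ring, five-membered, which shares that nitrogen, and the nitrogen bears a positive charge. N7-C2 forms and C2-Br4 breaks, and bromide stands apart on the right.

Now we follow the forecaster's thinking. The forecaster reasoned that a neutral molecule must here become a cation and an anion with nothing around them to ease the charges. It expected the short tether to bend the nitrogen, carbon and bromine arrangement away from a line. It reasoned that the pyrimidine and its trifluoromethyl group would reduce the donor power of N7. It also reasoned that the ring substituent beside N7 would make attack harder, while the primary carbon C2 should help. The forecaster concluded that the missing surroundings would keep the barrier up, and that the intramolecular closure would stop it from climbing further.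

The forecaster pictured a transition state toward the product side. It reasoned that building charge separation would push the saddle point that way. It expected C2-Br4 to be greatly stretched, with strong ionic character, and N7-C2 to be fairly advanced.

Now we turn to the calculation. OrbMol v2 (a neural network potential) produced energies and geometries. Barriers start from the path's first minimum, as gas-phase free energy (298 K, 1 atm, low modes after Grimme), except where stated.

For the balance of the step, we write down a -2.2 kcal/mol reaction energy from the first minimum to the last, the products staying together as an ion pair. How high is the climb between the two? The computation returns a barrier of 21.7 kcal/mol. The blind guess of 27.0 kcal/mol for the barrier lay 5.3 kcal/mol too high. The path was traced from a single starting conformer.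

What does the saddle point look like? GFN2-xTB supplied the Wiberg bond orders. The optimised structure shows N7-C2 with a bond order of 0.30 in the transition structure, beside C2-Br4 with a bond order of 0.56. By these bond orders, the saddle point lies earlier than the forecaster pictured.

For the lengths, we set two pictures side by side on the nitrogen side: an N7-C2 distance of 1.52 Å in the path's last minimum, and an N7-C2 distance of 2.11 Å at the transition state. The forecast of 2.03 Å for N7-C2 was 0.08 Å too short.

On the bromine side we compare a C2-Br4 distance of 1.96 Å in the path's first minimum with a C2-Br4 length of 2.48 Å at the transition state. The guess of 2.62 Å for C2-Br4 ended up 0.14 Å too long. The potential aims to copy ωB97M-V/def2-TZVPD.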